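At the reactant end two separate molecules lie side by side. One is `CC(=O)[N-:8][N+:6](C)=[CH2:2]`: a methylene carbon, C2, is drawn with a double bond to the positively charged N6, which carries a methyl group, and N6 is joined to N8, which bears the negative formal charge and an acetyl group. The other is `COC[CH:1]=[CH2:9]`, an alkene whose inner carbon, C1, holds the methoxymethyl group and whose end carbon, C9, is a plain methylene.

The product is `COC[C@@H:1]1[CH2:2][N:6](C)[N:8](C(C)=O)[CH2:9]1`. Its ring has five members, two nitrogens and three carbons. Reading the labels across the arrow tells which bonds must change. C2-C1 forms, and N8-C9 forms. C2-N6 drops to a single bond, and C1-C9 drops to a single bond. The formal charges on N6 and N8 are gone in the product, and C1 has become a stereocentre. The calculated transition state has the endo shape.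

Three questions are open. Where do the atoms of the two new bonds stand at the start of the stretch in which the bonds change? Where on that stretch does the transition state lie, and how high is it? And does the path pass through one stage or through several?

Two conventions are needed to read the path. On the electronic side, the charges are IAO charges and the bond orders are of Wiberg's kind, in the IAO basis. On the energy side, unless something else is named, an energy here is an electronic energy at B3LYP-D3(BJ)/def2-SVP in the gas phase, and a barrier is counted from the complex of the two partners.

The thing to look at near the start is the pair of gaps between the two molecules, from the methylene carbon C2 to the substituted alkene carbon C1, and from the acylated nitrogen N8 to the alkene end C9. In the calculation, 1% into the stretch of the path in which the bonds change, the electronic energy at B3LYP-D3(BJ)/def2-SVP in the gas phase stands at 2.3 kcal/mol above the complex of the two partners; C2-C1 is 2.81 Å long (bond order 0.06), N8-C9 is 2.61 Å long (0.08).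

The next thing to ask is where the top of the profile sits. According to the computed path, the transition state lies at 44% of the stretch of the path in which the bonds change. As a verdict on that position, judged by how far the bond changes have come, the transition state is early.

Just past the top, the same two gaps are worth a second look, along with the bond orders that go with them. There, 49% into the stretch of the path in which the bonds change, the electronic energy at B3LYP-D3(BJ)/def2-SVP in the gas phase stands at 7.7 kcal/mol above the complex of the two partners; C2-C1 is 2.15 Å long (bond order 0.43), N8-C9 is 2.19 Å long (0.37).

How far along the stretch does each new bond reach the midpoint of its change? For the carbon-carbon bond, C2-C1 is half changed at 53% of the stretch of the path in which the bonds change. For the nitrogen-carbon bond, N8-C9 is half changed at 60% of that stretch.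

As to the number of stages, the path has a single stage.

What remains is the height of the top. The path's own profile has a barrier in electronic energy above the complex of the two partners at B3LYP-D3(BJ)/def2-SVP in the gas phase that comes to 8.1 kcal/mol. A single-point energy on the same geometries yields a barrier in electronic energy above the complex of the two partners at ωB97M-V/def2-TZVP//B3LYP-D3(BJ)/def2-SVP in the gas phase that comes to 12.0 kcal/mol.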